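Let us read the bonds that change off the drawing: `O=[C:5]=[O:3].N#[C:1][CH:9]=O>>N#[C:1][C:5](=O)[O:3][CH:9]=O`. We have carbon dioxide on one side and, on the other, a formyl group joined directly to the carbon of a cyano group. The product is a mixed anhydride, with a cyano-bearing carbonyl and a formyl group on either side of one oxygen. C5-C1 forms, C9-O3 forms, C9-C1 breaks, and the reacting atoms make a ring of four at the transition state.

For the starting point we keep in mind that the reactant end of the path is one complex in which the two partners lie side by side.

In the order reactant end of the path, transition state, product end, the bonds that change have these Wiberg orders (IAO basis, at B3LYP-D3(BJ)/def2-SVP): C5-C1 0.00, 0.47, 0.99; C9-O3 0.01, 0.35, 0.99; C9-C1 1.01, 0.42, 0.00; C5-O3 1.91, 1.47, 0.98.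

C9-C1 is the link between the formyl carbon and the cyano carbon, and C9-O3 is the new link from that formyl carbon to an oxygen of carbon dioxide; at the transition state C9-C1, which breaks, has gone through 58% of its change in bond order, the most among the bonds that form or break, and C9-O3, which forms, through 35%, the least. Over the bonds that form or break (C5-C1, C9-O3 and C9-C1), and not over those that only change their order, the synchronicity at the transition state comes to 0.87; at 1 all of them would have gone through the same share of their change in bond order.

Again reactant end, transition state, product end of the path: the labelled atoms' IAO charges, at B3LYP-D3(BJ)/def2-SVP, in e: C1 0.09, -0.09, 0.08; C9 0.25, 0.37, 0.41; O3 -0.36, -0.40, -0.32; C5 0.68, 0.61, 0.51.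

C1 is the cyano carbon, the atom that leaves the formyl group and ends up on the carbon of carbon dioxide, and of the three places it is at the transition state that C1 is most negative: by 0.18 e against the reactant end of the path, by 0.17 e against the product end. C9 is the formyl carbon, which keeps its hydrogen and its own carbonyl oxygen throughout, and on the way to the transition state C9 has become more positive by 0.12 e: the largest such shift among the labelled atoms.

Added up over the changing bonds that end at one atom, the Wiberg orders at the reactant end of the path, at the transition state and at the product end come to: C1 (C5-C1 and C9-C1): 1.01, 0.89, 0.99, lowest at the transition state; C9 (C9-O3 and C9-C1): 1.02, 0.77, 0.99, lowest at the transition state. Where a labelled atom with two or more changing bonds is more negative at the transition state than at either end of the path, the sum of these bonds' orders is lowest at the transition state, by 0.10 or more against both ends, in 95 of every 100 such atoms in the steps computed for this set as this one was, neither lowest nor highest by that much in 5, and highest in 0; C1 belongs to the 95 with the lowest sum at the transition state.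

For the insertion of carbon dioxide into C9-C1 through this four-membered ring, the calculation gives a barrier in electronic energy above the separated molecules at ωB97M-V/def2-TZVP//B3LYP-D3(BJ)/def2-SVP in the gas phase that comes to 61.9 kcal/mol.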